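The reacting carbons of `[CH2:3]=[CH:7]/[CH:6]=[CH:4]/COC[C:9](=[CH2:8])CC#N` fall into two units joined by a tether. C3, C7, C6 and C4 make up the conjugated diene, with C3 as a methylene end and C4 carrying one end of the tether. C8 and C9 make up the other double bond: C8 is a methylene end, and C9 carries the cyanomethyl group and the far end of the tether, a methylene-oxygen-methylene chain. The cyano group stands one methylene away from C9. Going to `N#CC[C@:9]12[CH2:8][CH2:3][CH:7]=[CH:6][C@@H:4]1COC2`, C3-C8 and C4-C9 form as new bonds, C7-C6 rises to a double bond, and C3-C7, C6-C4 and C8-C9 each drop to a single bond. The product as drawn has a six-membered carbocycle fused to a five-membered ring that contains the oxygen.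

How high is the barrier of this step? Which structure on the reactant side serves as the zero, what becomes of the number when the energies of the same geometries are evaluated at other levels, and what does a continuum solvent do to it?

The level is ωB97M-V/def2-TZVP//B3LYP-D3(BJ)/def2-SVP in the gas phase and the energies are given in electronic energy, unless something else is named; a barrier is counted from the reactant at its lowest located minimum. For this trans saddle point the calculation arrives at a barrier of 26.8 kcal/mol in electronic energy above the reactant at its lowest located minimum at ωB97M-V/def2-TZVP//B3LYP-D3(BJ)/def2-SVP in the gas phase.

The count has a second starting point. The path through the saddle point ends, on the reactant side, in a minimum of its own. That starting point yields a barrier of 22.1 kcal/mol in electronic energy above the minimum at the reactant end of the path at ωB97M-V/def2-TZVP//B3LYP-D3(BJ)/def2-SVP in the gas phase.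

Now the geometries stay fixed and the level of the energies changes. The barrier in electronic energy above the reactant at its lowest located minimum in the gas phase, always with the saddle point and the minima on both sides as optimised at B3LYP-D3(BJ)/def2-SVP, comes to 23.3 kcal/mol at B3LYP-D3(BJ)/def2-SVP, 24.6 kcal/mol at B3LYP-D3(BJ)/def2-TZVP, 26.4 kcal/mol at M06-2X/def2-TZVP, 28.0 kcal/mol at ωB97X-D/def2-TZVP and 26.8 kcal/mol at ωB97M-V/def2-TZVP. The shift against the geometry's own level can be read level by level. For the first of these, going from B3LYP-D3(BJ)/def2-SVP to B3LYP-D3(BJ)/def2-TZVP//B3LYP-D3(BJ)/def2-SVP, in electronic energy in the gas phase, raises the barrier, counted from the reactant at its lowest located minimum, by 1.3 kcal/mol. For the next, going from B3LYP-D3(BJ)/def2-SVP to M06-2X/def2-TZVP//B3LYP-D3(BJ)/def2-SVP, in electronic energy in the gas phase, raises the barrier, counted from the reactant at its lowest located minimum, by 3.1 kcal/mol. For the third, going from B3LYP-D3(BJ)/def2-SVP to ωB97X-D/def2-TZVP//B3LYP-D3(BJ)/def2-SVP, in electronic energy in the gas phase, raises the barrier, counted from the reactant at its lowest located minimum, by 4.7 kcal/mol.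

The medium comes last, with two solvents in two continuum models each. For one solvent, going from the gas phase to a conductor-like polarizable continuum model of acetonitrile at B3LYP-D3(BJ)/def2-SVP, in electronic energy, lowers the barrier, counted from the reactant at its lowest located minimum, by 1.4 kcal/mol. With its second model, going from the gas phase to the SMD (solvation model based on density) continuum model of acetonitrile at B3LYP-D3(BJ)/def2-SVP, in electronic energy, lowers the barrier, counted from the reactant at its lowest located minimum, by 1.4 kcal/mol. For the other solvent, going from the gas phase to a conductor-like polarizable continuum model of toluene at B3LYP-D3(BJ)/def2-SVP, in electronic energy, moves the barrier, counted from the reactant at its lowest located minimum, by 0.8 kcal/mol, which counts as about the same. With its second model, going from the gas phase to the SMD (solvation model based on density) continuum model of toluene at B3LYP-D3(BJ)/def2-SVP, in electronic energy, moves the barrier, counted from the reactant at its lowest located minimum, by 0.7 kcal/mol, which counts as about the same.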